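`CC(C)(C)[S@:7](=O)[O:6][CH2:9][C:4](C)=[CH2:1]`

The bonds to be made and broken are C1-S7 and C9-O6, in the reaction `CC(C)(C)[S@:7](=O)[O:6][CH2:9][C:4](C)=[CH2:1]>>CC(C)(C)[S:7](=O)([CH2:1][C:4](C)=[CH2:9])=[O:6]`. As drawn, from left to right, this step is a [2,3] rearrangement of an allyl sulfinate to an allyl sulfone. The reactant `[CH2:1]=[C:4](C)[CH2:9][O:6][S@@:7](=O)C(C)(C)C` is one neutral molecule built around the sulfur atom S7, which carries a tert-butyl group, a terminal oxygen and O6, and has a defined configuration as drawn. O6 links S7 to the methylene carbon C9, and C9 is bonded to C4. C4 bears a methyl group and is double-bonded to the methylene end C1. Three atoms, O6, C9 and C4, lie between S7 and C1 in this chain. In the step, the new bond C1-S7 forms and C9-O6 breaks. C1-C4 drops to a single bond, while C4-C9 and O6-S7 each rise to a double bond. At the saddle point the reacting atoms form a ring of five atoms. The product `[CH2:9]=[C:4](C)[CH2:1][S:7](=O)(=[O:6])C(C)(C)C` is a sulfone: S7 now bears two doubly bonded oxygens, the tert-butyl group and C1, and C9 is the new methylene end of the alkene. The class here is one where one molecule passes through the saddle point; the barriers stand above the reactant at its lowest located minimum, and B3LYP-D3(BJ)/def2-SVP, gas phase, supplied energies, geometries and harmonic frequencies. No vibration is ever at rest; what all of them keep at absolute zero is the zero-point energy, and its change enters the barrier. This step has an electronic barrier of 35.6 kcal/mol; with zero-point energy it stands at 34.2 kcal/mol: a correction of -1.4 kcal/mol. The corrections of 98 counted steps of the class have a median of -1.2 kcal/mol; four fifths lie from -1.5 kcal/mol to -0.9 kcal/mol; the step told here lies inside that range. Taking 1.2 kcal/mol off the electronic barrier of each of these steps gave the one with zero-point energy to within 0.3 kcal/mol in at least four cases in five: the margin to keep. What the median correction gives here, 34.4 kcal/mol, misses the computed 34.2 kcal/mol by 0.2 kcal/mol: inside the margin.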